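`CC(C)/[CH:6]=[S+:8]/[O-:7].FC(F)(F)[C:9]#[CH:5]>>CC(C)[C@H:6]1[S:8][O:7][CH:5]=[C:9]1C(F)(F)F`

`Fc1ccc(/[CH:6]=[S+:8]/[O-:7])cc1.FC(F)(F)[C:9]#[CH:5]>>Fc1ccc([C@@H:6]2[S:8][O:7][CH:5]=[C:9]2C(F)(F)F)cc1`

As drawn, from left to right, either reaction is a 1,3-dipolar cycloaddition of a sulfine (a thiocarbonyl oxide) to an alkyne.

The single change between the two structures lies on C6 of the sulfine. The isopropyl member has an isopropyl group there, attached through its central carbon; the 4-fluorophenyl member has a benzene ring there, with a fluorine at the ring position opposite C6. In each sulfine, C6 also carries one hydrogen and is double-bonded to S8. S8 bears a formal positive charge and is singly bonded to O7, which bears a formal negative charge. The alkyne is the same molecule in both reactions: C9 carries a trifluoromethyl group, C5 carries a hydrogen, and a triple bond joins the two carbons.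

Two bonds form in each reaction. C6-C9 joins the sulfine carbon to the alkyne carbon bearing the trifluoromethyl group, and O7-C5 joins the sulfine oxygen to the alkyne carbon bearing the hydrogen. No drawn connection breaks. C6-S8 drops to a single bond, and C9-C5, triple in the alkyne, is a double bond in the product. The varied group therefore sits directly on a reacting atom, C6, which gains a bond.

Each product is a neutral ring of five atoms, running C6, S8, O7, C5, C9, with S8 and O7 as neighbours. In it, C6 carries a hydrogen and the varied group, C9 the trifluoromethyl group, and C5 a hydrogen.

For either member a barrier is the height above the separated molecules; no lower barrier is named where the two lie within 1.0 kcal/mol; the geometries come from the gas phase for both media; the barriers are given in electronic energy, all of them at B3LYP-D3(BJ)/def2-SVP.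

In the gas phase the calculation gives 5.0 kcal/mol for the isopropyl member and 4.2 kcal/mol for the 4-fluorophenyl member, a gap of 0.8 kcal/mol: too close to call.

In a conductor-like polarizable continuum model of acetonitrile, the isopropyl member has a barrier of 8.6 kcal/mol and the 4-fluorophenyl member one of 7.5 kcal/mol, a gap of 1.1 kcal/mol with the 4-fluorophenyl member as the lower.

The isopropyl member's barrier moves by +3.6 kcal/mol from the gas phase to the conductor-like model of acetonitrile, the 4-fluorophenyl member's by +3.3 kcal/mol; with its sign, as the 4-fluorophenyl member's barrier less the isopropyl member's, the gap reads -0.8 kcal/mol and then -1.1 kcal/mol: a move of 0.3 kcal/mol.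

For the 562 pairs counted in this class, which 457 reactions make up, a single barrier moves by a median of 3.0 kcal/mol, the gap of a pair by a median of 0.4 kcal/mol, signs left aside; eight of ten gaps stay within 1.0 kcal/mol; of the 276 pairs whose gap is called in the gas phase, the order in the conductor-like model of acetonitrile is the same in 221, the reverse in 1 and too close to call in 54; the count takes in this pair too.

As for a further pair of this class, the gap in the conductor-like model of acetonitrile is usually found within 1.0 kcal/mol of the gap in the gas phase; the barriers themselves move at least twice as far: 3.0 kcal/mol in the median against 0.4 kcal/mol; what is counted is what the change of medium does to a pair's gap, not the error of the continuum model.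

For this pair the gap's move is 0.3 kcal/mol: within the 1.0 kcal/mol that covers eight cases of ten; the order of the two is too close to call in the gas phase and called in the conductor-like model of acetonitrile, with the 4-fluorophenyl member the lower.

How often such an estimate holds was counted on some computed cases of the class; for further cases it may hold less often.

Oxidised sulfur needs a larger basis than def2-SVP. With the geometries unchanged, a better level, ωB97M-V/def2-TZVP, gives gas-phase barriers of 16.2 kcal/mol for the isopropyl member and 14.2 kcal/mol for the 4-fluorophenyl member. By those values the 4-fluorophenyl member has the lower barrier.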